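How far does the barrier of `C#[C:1][C:6](C)(C)[CH2:9][C:8](C)=O>>C[C:6](C)=[CH2:9].C#[C:1][C:8](C)=O` depend on the kind of calculation behind it, and what do I allow for on a next step of its kind?

The bonds to be made and broken are these: C8-C1 forms, while C6-C1 and C9-C8 break. Steps of two public data sets, computed anew, with the same pattern of forming, breaking and order-changing bonds between the same elements make up its class. Let us now read the structures slowly, along the chain of the reactant. It is an open-chain ketone that also carries a terminal alkyne, and one molecule stands on the left of the arrow with nothing else beside it. C1 is the inner carbon of the alkyne, the one that bears no hydrogen, and it is joined to C6. C6 is a quaternary carbon: it holds C1, two methyl groups and C9. C9 is a methylene carbon that links C6 to C8. C8 is the carbonyl carbon of the ketone, and besides C9 and its oxygen it bears a methyl group. As drawn, C6 and C9 are the two atoms that lie between C1 and C8 along the chain. At the saddle point, C1, C6, C9 and C8 are the reacting atoms, and they form a ring of four atoms. The ethynyl group leaves C6 and ends on C8, and C6-C9 rises to a double bond. The alkyne's triple bond and the carbon-oxygen double bond stand on both sides of the arrow. Two molecules stand on the right. Isobutene `[CH2:9]=[C:6](C)C` is new by the double bond C6-C9: C6 bears its two methyl groups, and C9 is a methylene end. The ketone `C#[C:1][C:8](C)=O` is new by C8-C1: C8 now bears the ethynyl group, its methyl group and its oxygen.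

Geometries from B3LYP-D3(BJ)/def2-SVP; on them electronic energies in the gas phase, barriers from the minimum at the reactant end of the path. From B3LYP/def2-SVP to B3LYP-D3(BJ)/def2-SVP this step's barrier goes from 77.4 kcal/mol to 76.6 kcal/mol: by -0.8 kcal/mol. Among the 413 steps of its class computed alike the median move is -0.5 kcal/mol; between -1.3 kcal/mol and +0.1 kcal/mol lie eight of ten: this step lies inside that span. The class's median move, -0.5 kcal/mol, is small: what counts on a next step of this class computed alike is the allowance: the barrier at B3LYP/def2-SVP with the median added came within 0.8 kcal/mol of the barrier at B3LYP-D3(BJ)/def2-SVP in eight of ten or more of these steps. For this step the sum is 76.9 kcal/mol and the barrier at B3LYP-D3(BJ)/def2-SVP 76.6 kcal/mol: 0.3 kcal/mol apart, within the allowance; with nothing added the two barriers lie 0.8 kcal/mol apart; this step is itself among the 413 steps counted.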